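On seeing the structures, the forecaster thought of an acyl shift joined to a ring closure. The reactant is `CC(=O)[C@H](N)/C(C)=C/N` and the product is `CC(=O)C1(C)[C@H](N)[C@H]1N`; with labels the step is `C[C:2](=O)[C@H:6](N)/[C:5](C)=[CH:3]/N>>C[C:2](=O)[C:5]1(C)[C@H:3](N)[C@H:6]1N`. Reading the drawings side by side, the acetyl carbon C2 is bonded to C6 in the reactant and to C5 in the product. So C6-C2 breaks and C2-C5 forms. C6-C3 forms as well, and that gives a three-membered ring of C5, C3 and C6. C5-C3 is drawn as a double bond in the reactant and as a single bond in the product. In the product C5 carries the methyl and the acetyl group, while C3 and C6 each carry an amino group. The four reacting atoms make a ring of four at the saddle point.

The forecaster reasoned that the amino group on C3 would push electron density toward C5. It reasoned that C5 would therefore be suited to attack the carbonyl carbon C2 as the bond from C6 to C2 stretched. The forecaster thought that the amino group on C6 would support positive character building on that carbon. The forecaster pictured C2 bridging C6 and C5 in a three-centre arrangement, and it judged that arrangement to be electronically costly. It expected a further cost from building a three-membered ring. It also expected a cost from having three single bonds and the double bond reorganise in one event. The forecaster argued that the two amino donors would ease the barrier but could not remove it. For the geometry, the forecaster expected the breaking bond from C6 to C2 to be clearly stretched. The ring-closing contact between C6 and C3 should, in the forecaster's view, be somewhat longer than that. The forecaster judged bond making and bond breaking to be comparably advanced, so it expected a central transition state.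

Now the geometry of the saddle point. The calculation gives lengths of 1.85 Å for C6-C3 and 1.56 Å for C2-C5 and 1.68 Å for C6-C2 at the transition state. To say how much bonding stands behind these lengths a definition is needed: the bond orders are of Wiberg's kind, in the IAO basis and the charges are IAO charges, at B3LYP-D3(BJ)/def2-SVP on the data set's geometries. On that footing the calculation gives a bond order of 0.57 for C6-C3 at the transition state, a bond order of 0.84 for C2-C5 and a bond order of 0.69 for C6-C2. The former double bond shows a bond order of 1.21 for C5-C3. As shares of each bond's change: C6-C3 has made 59% of its change in bond order, C2-C5 has made 85% of its change in bond order, and C6-C2 has made 27% of its change in bond order. Bond making thus runs ahead of bond breaking, whereas the forecaster had judged them comparably advanced. Averaged, the three forming and breaking bonds have made 57% of their change in bond order on average. The calculation also gives a synchronicity of 0.74 at the transition state. On the carbonyl carbon it finds C2 with a charge of 0.30 e at the transition state, and next to it C6 with a charge of -0.01 e.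

The question of height comes next, and it needs a convention: what follows is electronic energy at B3LYP-D3/TZVP in the gas phase wherever nothing else is named, with each barrier counted from the reactant as the data set optimised it on its own. The RGD1 data set gives the energies, at B3LYP-D3/TZVP; ours, on the set's geometries, are the bond orders and charges, at B3LYP-D3(BJ)/def2-SVP; the set assigned the saddle point to this reaction with a trained classifier, and it reports no path followed from it at a DFT level. The calculation gives a 77.1 kcal/mol barrier in electronic energy at B3LYP-D3/TZVP in the gas phase (above the reactant as the data set optimised it on its own). Between the two sides it gives a reaction energy of 9.7 kcal/mol in electronic energy at B3LYP-D3/TZVP in the gas phase (between the molecules of the two sides, each as the data set optimised it on its own). For the way back it gives a 67.3 kcal/mol reverse barrier in electronic energy at B3LYP-D3/TZVP in the gas phase (above the product as the data set optimised it on its own).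

That leaves the verdicts, item by item. On the barrier: the blind forecast of 44.0 kcal/mol for the barrier in electronic energy at B3LYP-D3/TZVP in the gas phase (above the reactant as the data set optimised it on its own) lies 33.1 kcal/mol under the calculated value. On the ring-closing bond: the blind forecast of 2.15 Å for C6-C3 at the transition state is 0.30 Å longer than the calculated value. On the breaking bond: the forecast of 2.05 Å for C6-C2 is 0.37 Å longer than the calculated value. On the place of the saddle point between the two sides: the blind forecast that the transition state would be central holds: the saddle point is central.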